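`FC(F)(F)[C:8]#[N+:3][S-:6].C1C[C:1](=[O:2])C1`

The bonds to be made are C8-C1 and S6-O2, in the reaction `FC(F)(F)[C:8]#[N+:3][S-:6].C1C[C:1](=[O:2])C1>>FC(F)(F)[C:8]1=[N:3][S:6][O:2][C:1]12CCC2`. The step drawn here, read from left to right, is a 1,3-dipolar cycloaddition of a nitrile sulfide to a carbonyl group. This way round is one of two ways in which these two partners could add; calculation alone does not settle which way such partners take in an experiment. The first partner is a nitrile sulfide whose reacting chain runs from C8 through N3 to S6. C8 carries a trifluoromethyl group and is drawn with a triple bond to N3; N3 bears a formal positive charge and the terminal S6 a formal negative charge. The second partner is cyclobutanone, a four-membered carbocycle in which the carbonyl carbon C1 carries O2 and two ring methylene carbons. No bond breaks outright. C8-N3 is drawn triple in the nitrile sulfide and double in the product, and C1-O2 drops to a single bond. C8-C1 and S6-O2 close a five-membered ring of C8, N3, S6, O2 and C1, and the product carries no formal charge. In the product, C1 is the spiro atom shared by this ring and the four-membered ring, and S6 stands between N3 and O2. Every barrier is taken from the separated molecules; one level serves throughout, B3LYP-D3(BJ)/def2-SVP, and the energies are electronic; the structures are the gas-phase ones throughout, and a solvent model is laid on them in single-point calculations. This step has a barrier of 12.1 kcal/mol in the gas phase and one of 13.5 kcal/mol in a conductor-like polarizable continuum model of toluene: the change of medium shifts the barrier by +1.4 kcal/mol. In the class as counted, 52 steps, the shift of the barrier has +1.9 kcal/mol as its median and +1.2 kcal/mol to +2.7 kcal/mol as the span of eight in ten; this step does not belong to those counted and lies within that span; most steps that come with a remark of their own, like the one given above, were kept out of such counts. Turning to a further step of this class, add 1.9 kcal/mol to its barrier in the gas phase to estimate the one in the conductor-like model of toluene, in most cases within 0.8 kcal/mol, the span's greatest distance from the median; the margin speaks of the shift alone and leaves open whether the continuum model is right. Worked through for this step, 12.1 kcal/mol plus 1.9 kcal/mol equals 14.0 kcal/mol; the calculation in the conductor-like model of toluene gives 13.5 kcal/mol, a distance of 0.5 kcal/mol, inside the margin; the barrier in the gas phase, left as it is, lies 1.4 kcal/mol from the value computed in the conductor-like model of toluene.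

How often such an estimate holds was counted on some computed cases of the class; for further cases it may hold less often.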